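Bonds to keep straight for `COC(OC)/[C:9](=[C:2](\C)[N-:6][N+:10]#[C:1]C)[CH3:7]>>COC(OC)[C:9](/[C:2](C)=[N:6]\[N:10]=[CH:1]\C)=[CH2:7]`: H7-C1 forms and H7-C7 breaks. Reading the left side: C7 is a methyl group on C9, and C9 also carries the dimethoxymethyl group. C9 is double-bonded to C2, which bears its own methyl group and N6. N6 has the formal negative charge, N10 has the formal positive charge, and N10 is triple-bonded to C1, which carries the remaining methyl group. Reading the right side: C7 is a methylene end. C7-C9 rises to a double bond, C9-C2 drops to a single bond, and C2-N6 rises to a double bond. N10-C1 is drawn double there, the former H7 is bonded to C1, and no atom carries a formal charge. Counting along the chain from C7 to C1 gives C7, C9, C2, N6, N10, C1: six atoms, with H7 passing from one end to the other.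

The step drawn here, read from left to right, is a [1,6] shift of hydrogen from a methyl group, cis to the dipole on the far carbon of the vinyl group, to the nitrile carbon of an N-vinyl nitrile imine, giving an azine. This shift is one of two rival steps of this nitrile imine, and this calculation does not show it to beat the other, ring closure to a 4H-pyrazole.

What is open: how high is the barrier for moving H7 from C7 to C1, how far does that number differ from level to level, and what does the reaction energy come to at each level? The saddle point and the minima on both sides were optimised at B3LYP-D3(BJ)/def2-SVP in the gas phase, and every other level below is a single point on those geometries. What follows is electronic energy at B3LYP-D3(BJ)/def2-SVP in the gas phase, with each barrier counted from the reactant at its lowest located minimum, wherever nothing else is named.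

Shifts come before barriers in these notes, so that the differences stand on their own. I take the four single-point levels by name, the two closely named ones at the end. What happens to the barrier at the first of them? With B3LYP-D3(BJ)/def2-SVP as the reference, M06-2X/6-311+G(d,p)//B3LYP-D3(BJ)/def2-SVP gives a barrier, counted from the reactant at its lowest located minimum, that is 1.8 kcal/mol higher, in electronic energy in the gas phase. Second on my list, with B3LYP-D3(BJ)/def2-SVP as the reference, PBE0-D3(BJ)/def2-TZVP//B3LYP-D3(BJ)/def2-SVP moves the barrier, counted from the reactant at its lowest located minimum, by no more than 0.5 kcal/mol, in electronic energy in the gas phase: the two values count as about the same. Third, with B3LYP-D3(BJ)/def2-SVP as the reference, ωB97M-V/def2-TZVP//B3LYP-D3(BJ)/def2-SVP gives a barrier, counted from the reactant at its lowest located minimum, that is 1.4 kcal/mol higher, in electronic energy in the gas phase. Fourth and last, with B3LYP-D3(BJ)/def2-SVP as the reference, ωB97X-D/6-311+G(d,p)//B3LYP-D3(BJ)/def2-SVP moves the barrier, counted from the reactant at its lowest located minimum, by no more than 0.4 kcal/mol, in electronic energy in the gas phase: the two values count as about the same.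

Now the barriers themselves, the geometry's own level at the head and the rest in that same order. Level after level on the same structures (the saddle point and the minima on both sides, from B3LYP-D3(BJ)/def2-SVP), the barrier in electronic energy above the reactant at its lowest located minimum in the gas phase reads 20.8 kcal/mol at B3LYP-D3(BJ)/def2-SVP, 22.6 kcal/mol at M06-2X/6-311+G(d,p), 20.3 kcal/mol at PBE0-D3(BJ)/def2-TZVP, 22.2 kcal/mol at ωB97M-V/def2-TZVP and 21.2 kcal/mol at ωB97X-D/6-311+G(d,p).

Still open is the reaction energy, which compares the two minima. The same order of levels applies here. The step as a whole comes to a -22.4 kcal/mol reaction energy at B3LYP-D3(BJ)/def2-SVP in the gas phase, in electronic energy, between the reactant and the product, each at its lowest located minimum. Next stands a -28.6 kcal/mol reaction energy at M06-2X/6-311+G(d,p)//B3LYP-D3(BJ)/def2-SVP in the gas phase, in electronic energy, between the reactant and the product, each at its lowest located minimum. Then comes a -22.6 kcal/mol reaction energy at PBE0-D3(BJ)/def2-TZVP//B3LYP-D3(BJ)/def2-SVP in the gas phase, in electronic energy, between the reactant and the product, each at its lowest located minimum. After that the calculation has a -30.2 kcal/mol reaction energy at ωB97M-V/def2-TZVP//B3LYP-D3(BJ)/def2-SVP in the gas phase, in electronic energy, between the reactant and the product, each at its lowest located minimum. The series closes on a -28.5 kcal/mol reaction energy at ωB97X-D/6-311+G(d,p)//B3LYP-D3(BJ)/def2-SVP in the gas phase, in electronic energy, between the reactant and the product, each at its lowest located minimum.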